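`N#Cc1ccc([C:8](c2ccc(C#N)cc2)=[O+:6][O-:5])cc1.[OH2:4]`

Which bonds change when the molecule drawn here takes up one water molecule, and what margin belongs on a further step of its class? C8 carries two para-cyanophenyl rings and a double bond to O6. O6 bears a formal positive charge and a single bond to O5, and O5, a terminal oxygen, bears a formal negative charge. The second reacting molecule is water, with O4 holding H4 and one unnamed hydrogen. The reaction as drawn is `N#Cc1ccc([C:8](c2ccc(C#N)cc2)=[O+:6][O-:5])cc1.[OH2:4]>>N#Cc1ccc([C:8](c2ccc(C#N)cc2)([O:6][OH:5])[OH:4])cc1`. The step drawn here, read from left to right, is an addition of the O-H bond of a single water or alcohol molecule across a carbonyl oxide, computed in the gas phase.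

The left side holds two molecules: the carbonyl oxide, in which C8 is bonded to three atoms, namely two ring carbons and O6, and water. The right side holds one molecule, the adduct of the two. Two bonds form: C8-O4 is a new bond between the central carbon and the water oxygen, and O5-H4 is a new bond at the terminal oxygen. One bond breaks: O4-H4 is lost, and H4 passes from O4 to O5. C8-O6 drops to a single bond. The formal charges on O6 and O5 are absent from the product as drawn. In the product, C8 bears four single bonds, to the two ring carbons, to O6 and to O4. O4 is now a hydroxy oxygen with its remaining hydrogen, and O6 and O5 make up a hydroperoxy group ending in H4, with both oxygen groups on C8.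

Reaction energies are differences between the separate, relaxed molecules of the two sides; the energies are electronic, in the gas phase; the geometries come from B3LYP-D3(BJ)/def2-SVP and stay the same at both levels. For this step the calculation gives a reaction energy of -46.2 kcal/mol at M06-2X/def2-TZVP and of -45.7 kcal/mol at ωB97M-V/def2-TZVP; the shift is +0.5 kcal/mol. For this class (95 counted steps), the median shift is +1.6 kcal/mol, with eight of ten between +0.5 kcal/mol and +2.2 kcal/mol; this step, one of those counted, lies at the lower end of that span. With a further step of this class in hand, the reaction energy at ωB97M-V/def2-TZVP is estimated as the one at M06-2X/def2-TZVP plus 1.6 kcal/mol, allowing 1.1 kcal/mol (how far that span reaches from its median); what the margin covers is the shift's spread among the counted steps, not the error of either level. This step by the rule: -46.2 kcal/mol plus 1.6 kcal/mol comes to -44.6 kcal/mol, against -45.7 kcal/mol at ωB97M-V/def2-TZVP, a gap of 1.1 kcal/mol, inside the margin.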